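Start with the drawing, and read it slowly. The reactant `C1OC[C:5]12[O:8][CH2:6]2` is a spiro compound: a four-membered ring holding one oxygen and a three-membered ring holding O8 share the single carbon C5. The small ring is made of C5, O8 and C6, and C6 is a methylene end that carries H6. Now look at the product, `C1OC[CH:5]1[O+:8]=[CH-:6]`. What has to happen? C6-C5 breaks, C6-H6 breaks, and C5-H6 forms. C5 keeps the four-membered ring and O8. C6 is left with one hydrogen and with O8 as its only heavy neighbour, drawn with a negative formal charge beside a positive one on O8. The three reacting atoms C5, C6 and H6 make up a ring of three atoms at the transition state.

What would you expect from the structures alone? A forecaster who saw no numbers reasoned that the carbon-carbon bond of the small ring should be weak and that O8 could help C6 as that bond stretches. It therefore expected the stretch of C6-C5 to come before the arrival of H6 on C5. The forecaster argued that the hydrogen shift could start in earnest only once the ring was essentially open. The path would then run in two stages through one saddle, a long cleavage and then a sharp hydrogen transfer. The forecaster judged that the product should lie high above the reactant, so the saddle was expected to be late. For the height, the forecaster thought that ring opening and help from O8 would ease the cost, while the making of a divalent carbon would keep it up.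

Now walk along the path. Two conventions are needed for that: energies are given in electronic energy at B3LYP-D3(BJ)/def2-SVP in the gas phase, unless something else is named, and a barrier is counted from the minimum at the reactant end of the path; and bond orders are Wiberg bond orders in the IAO basis and charges are IAO charges.

Where do the three atoms stand near the start of the stretch? Look at H6 and its distances to both carbons: 22% into the stretch of the path in which the bonds change, the electronic energy at B3LYP-D3(BJ)/def2-SVP in the gas phase stands at 64.3 kcal/mol above the minimum at the reactant end of the path; C5-H6 is 1.62 Å long (bond order 0.10), C6-H6 is 1.14 Å long (0.81), C6-C5 is 1.78 Å long (0.77).

Keep your eye on the same triangle and move to the top of the profile. Where does H6 sit now, and what remains between the two carbons? 59% into that stretch the energy stands at 81.5 kcal/mol; C5-H6 is 1.18 Å long (bond order 0.67), C6-H6 is 1.58 Å long (0.22), C6-C5 is 1.88 Å long (0.35). This point is the saddle itself, and on its position the blind forecast that the transition state would be late holds: judged by how far the bond changes have come, the transition state is late.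

How high is the climb? The calculation gives an 81.5 kcal/mol barrier in electronic energy above the minimum at the reactant end of the path at B3LYP-D3(BJ)/def2-SVP in the gas phase. With single-point energies on the same geometries, the calculation gives a 79.4 kcal/mol barrier in electronic energy above the minimum at the reactant end of the path at ωB97M-V/def2-TZVP//B3LYP-D3(BJ)/def2-SVP in the gas phase. On the height, the blind forecast of 48.0 kcal/mol for the barrier in electronic energy above the minimum at the reactant end of the path at B3LYP-D3(BJ)/def2-SVP in the gas phase came out 33.5 kcal/mol too low.

Which bond goes when? The calculation places the midpoints as follows: C6-C5 is half changed at 43% of the stretch of the path in which the bonds change, and C5-H6 is half changed at 45% of that stretch. On the sequence, the blind forecast that C6-C5 would change before C5-H6 along the path stays open: the calculation does not settle it.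

And how many stages does the path have? On that question, the forecast that the path would run in two stages does not hold: the path has a single stage.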